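Let's begin with what the forecaster could see, and what not. The forecaster could see the structures and the bonds that change; it could see no number from the calculation. You have the same view, so here is the reaction as drawn: `[CH:3]#[N+:5][CH2-:7].CC(=O)N(C)C[C:1]#[CH:9]>>CC(=O)N(C)C[C:1]1=[CH:9][CH2:7][N:5]=[CH:3]1`.

As drawn, from left to right, this step is a 1,3-dipolar cycloaddition of a nitrile ylide to an alkyne.

Partner A is `[CH:3]#[N+:5][CH2-:7]`, which bears C3, N5 and C7, and partner B is `[CH:9]#[C:1]CN(C)C(C)=O`, which bears C1 and C9.

Now read the drawing with me. In partner A, C3 carries the triple bond to N5, and C7 is the methylene end with the formal negative charge. In partner B, C9 is the terminal alkyne carbon, and C1 carries the chain with the amide nitrogen. Two bonds must form, C3-C1 and C7-C9, and nothing breaks, so a ring of five atoms closes through C1, C9, C7, N5 and C3.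

Which forming bond should be the shorter at the transition state? The forecaster reasoned that a nitrile ylide is a very reactive dipole with a high-lying HOMO, but was probably mistaken in taking that HOMO to be concentrated on C7, since in a simple nitrile ylide the larger coefficient usually lies on the nitrile carbon, C3. It reasoned that the substituent on C1 would be a weak perturbation. C9 should be the slightly more electrophilic end of the alkyne. The forecaster expected donation from C7 into C9 to be the main interaction. It expected C7-C9 to be clearly shorter than C3-C1 because, on its probably mistaken picture of the HOMO, C3 should be the less nucleophilic carbon, and because the group on C1 should hamper that bond. The forecaster guessed a figure for each length.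

How far along the path should the transition state lie? The forecaster reasoned that so reactive a dipole and so exothermic a step should reach it early, with both forming bonds still long. And how high should it lie? The forecaster expected the bending of the alkyne to add to the climb above the complex, and it guessed a figure for that barrier.

Now open the calculation, and start at the saddle point. It shows a single imaginary frequency of 386i cm-1. C3-C1 makes up 53% of the stretching of the two forming bonds in the imaginary mode, and C7-C9 makes up 47% of the stretching of the two forming bonds in the imaginary mode. The path has a single stage.

What about the lengths? The optimised structure has C3-C1 measuring 2.39 Å at the transition state. The forecast of 2.55 Å for C3-C1 proved 0.16 Å too long. The saddle point also has C7-C9 measuring 2.55 Å. The forecast of 2.25 Å for C7-C9 proved 0.30 Å too short. Side by side, C3-C1 at the transition state, 2.39 Å, is shorter than C7-C9, 2.55 Å.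

How far have the two bonds come? Charges are IAO charges and bond orders are Wiberg bond orders in the IAO basis, at B3LYP-D3(BJ)/def2-SVP. You find a bond order of 0.21 for C3-C1 at the transition state and a bond order of 0.20 for C7-C9. On average the two forming bonds stand at 19% of their change in bond order, and at the transition state, C3-C1 and C7-C9 are about equally far along. The blind forecast that the transition state would be early holds: this is an early transition state.

What do the separate partners offer each other? The gap from the HOMO of partner A to the LUMO of partner B at B3LYP-D3(BJ)/def2-SVP, 6.2 eV, and the gap from the HOMO of partner B to the LUMO of partner A at B3LYP-D3(BJ)/def2-SVP, 6.3 eV, are about the same. And what has moved between them at the saddle point? Partner A has given up 0.10 e of charge at the transition state, and partner B has taken up 0.10 e of charge at the transition state.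

The energy comes last. Here the level is ωB97M-V/def2-TZVP//B3LYP-D3(BJ)/def2-SVP in the gas phase, energies are told in free energy (harmonic, 1 M) and a barrier is measured from the complex of the two partners, save where something else is named. For the whole step the calculation gives a reaction energy that comes to -82.2 kcal/mol between the minima at the two ends of the path, in free energy (harmonic, 1 M) at ωB97M-V/def2-TZVP//B3LYP-D3(BJ)/def2-SVP in the gas phase. And how high is the climb? The step has a barrier that comes to 14.5 kcal/mol above the complex of the two partners, in free energy (harmonic, 1 M) at ωB97M-V/def2-TZVP//B3LYP-D3(BJ)/def2-SVP in the gas phase. The blind forecast of 14.0 kcal/mol for the barrier in free energy (harmonic, 1 M) above the complex of the two partners at ωB97M-V/def2-TZVP//B3LYP-D3(BJ)/def2-SVP in the gas phase proved 0.5 kcal/mol too low, which counts as a hit.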